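I take the forecaster's first look at the structures: `C[C@:2](C(F)(F)F)([CH3:5])[O:1][CH:8]=[O:4]>>C[C:2](C(F)(F)F)=[CH2:5].[O:1]=[CH:8][OH:4]`. The step drawn here, read from left to right, is an ester pyrolysis (syn elimination of an acid from a carboxylic or carbonic ester). I read the drawing. H5-O4 forms. H5-C5 breaks. C2-O1 breaks. C5-C2 rises to a double bond. O1-C8 rises to a double bond, and C8-O4 drops to a single bond. C2 carries O1, a trifluoromethyl group and two methyl groups, and C5 is the carbon of one of them.

The forecaster thought of a ring of six atoms at the saddle point. It reasoned that O4 would reach back for H5 on C5 and that C2-O1 would stretch. It expected some positive character to build up on C2. The methyl group should help that. The trifluoromethyl group should strongly oppose it. The forecaster concluded that the barrier would be raised above that of a plain tertiary formate. It expected a more balanced, less ionic arrangement at the saddle point. H5-C5 should be stretched well beyond its normal length and still unbroken. H5-O4 should already be fairly short. The forecaster judged that the transition state would be central, roughly midway between reactant and products.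

Now I turn to the calculation. Energy comes first. Energies are given in enthalpy at ωB97M-V/def2-TZVP//B3LYP-D3(BJ)/def2-SVP in the gas phase, unless something else is named, and a barrier is counted from the reactant at its lowest located minimum. The calculation gives a barrier in enthalpy above the reactant at its lowest located minimum at ωB97M-V/def2-TZVP//B3LYP-D3(BJ)/def2-SVP in the gas phase that comes to 46.3 kcal/mol. The blind forecast of 45.0 kcal/mol for the barrier in enthalpy above the reactant at its lowest located minimum at ωB97M-V/def2-TZVP//B3LYP-D3(BJ)/def2-SVP in the gas phase lies 1.3 kcal/mol under the calculated value and counts as a hit. Over the full step there is a reaction energy of 15.7 kcal/mol in enthalpy between the separate, relaxed molecules of the two sides at ωB97M-V/def2-TZVP//B3LYP-D3(BJ)/def2-SVP in the gas phase.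

Next comes the hydrogen. C5 holds it with H5-C5 measuring 1.10 Å at the reactant end of the path. At the saddle point I find H5-C5 measuring 1.32 Å at the transition state. The forecast of 1.38 Å for H5-C5 is 0.06 Å longer than the calculated value and counts as a hit. Its new partner is O4. The product end of the path has H5-O4 measuring 0.98 Å at the product end of the path. The saddle point has H5-O4 measuring 1.30 Å at the transition state. The forecast of 1.25 Å for H5-O4 is 0.05 Å shorter than the calculated value and counts as a hit.

I move to the bond that departs from C2. The structure at the reactant end has C2-O1 measuring 1.45 Å at the reactant end of the path, and the saddle point has C2-O1 measuring 2.05 Å at the transition state. I also note an angle H5-C5-C2-O1 of 7° at the transition state.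

How far has each bond come? The bond orders are of Wiberg's kind, in the IAO basis and the charges are IAO charges, at B3LYP-D3(BJ)/def2-SVP. At the saddle point I find H5-C5 with a bond order of 0.46 at the transition state and H5-O4 with a bond order of 0.37. I add C2-O1 with a bond order of 0.31. The bond order of C2-O1 at the transition state, 0.31, is smaller than that of H5-C5, 0.46. The bonds of the skeleton stand at C5-C2 with a bond order of 1.35 at the transition state, O1-C8 with a bond order of 1.49 and C8-O4 with a bond order of 1.45.

Charges next. I set a charge of 0.14 e on H5 at the reactant end of the path beside a charge of 0.28 e on H5 at the transition state. For the ester oxygen I set a charge of -0.35 e on O1 at the reactant end of the path beside a charge of -0.47 e on O1 at the transition state.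

Now the progress of each bond. H5-O4 has covered 46% of the way to its product bond order. H5-C5 has covered 53% of the way to its product bond order. C2-O1 has covered 65% of the way to its product bond order. On average the three forming and breaking bonds stand at 55% of their change in bond order. The same point carries a synchronicity of 0.91 at the transition state.

One question remains, the look of the path. Along the path the bonds change in one stage. The blind forecast that the transition state would be central holds: this is a central transition state.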